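`COc1c[cH:8][c:1](-[c:5]2[n:6]ccn3c(n([cH:4][c:3]23)Cc2nc3c([nH]2)ccc(Cl)n3)=O)[c:9](c1)[Cl:7]`

The single bond C5-C1 is the part that moves, and your question, what it takes to swing one ring past the other on that bond, begins there. Here is the whole molecule: `COc1c[cH:8][c:1](-[c:5]2[n:6]ccn3c(n([cH:4][c:3]23)Cc2nc3c([nH]2)ccc(Cl)n3)=O)[c:9](c1)[Cl:7]`. A neural network potential named OrbMol v2 produced both energies and geometries. On one side of the bond, C1 belongs to a benzene ring that carries a methoxy group at the position opposite C1. That group lies on the line of the axis and stays on it as the ring spins. On the other side, C5 belongs to a six-membered ring holding two nitrogens, and this ring shares an edge with a five-membered ring that bears a carbonyl. From the nitrogen of that five-membered ring a methylene arm reaches out to a further pair of fused rings with a chlorine of their own, well away from the axis. The step is a biaryl-type turn through the plane. Now look at what flanks the bond. Of the four atoms beside the axis, C9 bears a chlorine, C8 bears a hydrogen, C3 belongs to a fused ring and N6 is bare. H4 sits on the carbon of the five-membered ring that is bonded to C3, and it points toward the benzene ring. Going through the plane brings C3 past C8 and N6 past C9. The drawing leaves several things open. How far out of the plane do the rings stand at the start? Which neighbours come nearest on the way through? Does the bond itself stretch, and does the angle beside it open? What does the passage cost, and do the two ends come out level? The potential was trained to match ωB97M-V in def2-TZVPD. Take the shape first. The twist about C5-C1 moves from about 60° at the start to 0° at the transition state and to about 60° at the end. The torsion C3-C5-C1-C9 is 180° in the transition state. Now the neighbours. Where C3 passes C8, H4···H8 closes to 1.77 Å in the transition state. At the saddle point, where N6 meets C9, N6···Cl7 is down to 2.84 Å. The axis comes next. C5-C1 is 1.48 Å at the start, 1.49 Å in the transition structure and 1.48 Å at the end. The angle C5-C1-C8 passes from 119° through 120° at the transition state to 119°. Energies come last. The measure is gas-phase electronic energy, from the starting minimum, where nothing else is named. The turn costs a barrier of 7.9 kcal/mol in electronic energy. The path was followed from one starting conformer. With heat and entropy included, the passage carries a free energy barrier of 8.8 kcal/mol at 298 K (Grimme's treatment of low modes). The end minus the start comes to 0.2 kcal/mol in electronic energy, and the two count as level. In free energy at 298 K the end lies at 0.2 kcal/mol against the start. A second flat form, C3 beside C9, was left out.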